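In `CO[B:4](OC)[C@@H:9]1[CH:1]=[CH:3][CH:7]=[C:8]1C` the dimethoxyboryl group sits on C9, a ring carbon that also bears a hydrogen. C9 has two ring neighbours: C8, which carries the methyl group, and C1, which carries a hydrogen. The ring double bonds are C1-C3 and C7-C8, and C9 is the one ring carbon with no double bond. Boron can move from C9 to either neighbour, and each path is named by where boron goes.

The shift onto the substituted carbon is drawn `CO[B:4](OC)[C@@H:9]1[CH:1]=[CH:3][CH:7]=[C:8]1C>>CO[B:4](OC)[C@:8]1(C)[CH:9]=[CH:1][CH:3]=[CH:7]1`. B4-C8 forms and B4-C9 breaks; C9-C1 and C7-C3 rise to double bonds, while C8-C7 and C3-C1 drop to single bonds. Its product, `CO[B:4](OC)[C:8]1(C)[CH:9]=[CH:1][CH:3]=[CH:7]1`, has boron and the methyl group on one carbon, C8. The shift away from the group is drawn `CO[B:4](OC)[C@@H:9]1[CH:1]=[CH:3][CH:7]=[C:8]1C>>CO[B:4](OC)[C@H:1]1[CH:9]=[C:8](C)[CH:7]=[CH:3]1`. B4-C1 forms and B4-C9 breaks; C9-C8 and C3-C7 rise to double bonds, while C1-C3 and C7-C8 drop to single bonds. Its product, `CO[B:4](OC)[C@@H:1]1[CH:3]=[CH:7][C:8](C)=[CH:9]1`, has boron on C1 beside a hydrogen, and the methyl group stays on C8, now part of the double bond C9-C8.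

The forecaster reasoned that both paths would be one kind of shift, and that the substituent at the receiving carbon would decide between them. It reasoned that the methyl group would help slightly by pushing electron density toward C8, and it judged that this help would cost more than it gave. The forecaster pictured a bridging transition state that would pack the dimethoxyboryl group and the methyl group onto the same face of the ring. It expected the product on C8 to have boron on a quaternary carbon, with the methyl group pulled out of conjugation with the diene. The shift to C1 should instead leave the methyl group on a ring double bond, where it would stabilise the diene. The forecaster reasoned that a transition state part way to its product would inherit part of that cost. The forecaster expected that the shift away from the group would have the lower barrier, and it guessed a value for the gap.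

For the energies that enter from here on, the level is ωB97M-V/def2-TZVP//B3LYP-D3(BJ)/def2-SVP in the gas phase, the energies are given in electronic energy and a barrier is counted from the reactant at its lowest located minimum, unless something else is named. On the order of the barriers, the blind forecast that the shift away from the group path would have the lower barrier holds: the barrier in electronic energy above the reactant at its lowest located minimum at ωB97M-V/def2-TZVP//B3LYP-D3(BJ)/def2-SVP in the gas phase on the shift onto the substituted carbon path, 21.0 kcal/mol, is higher than that on the shift away from the group path, 15.8 kcal/mol. The blind forecast of 2.0 kcal/mol for the gap by which the shift away from the group path would lie below the other, both barriers taken in electronic energy above the reactant at its lowest located minimum at ωB97M-V/def2-TZVP//B3LYP-D3(BJ)/def2-SVP in the gas phase, came out 3.2 kcal/mol too small.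

What do the two transition states look like in structure? For the shift onto the substituted carbon, B4-C8 at the transition state of the shift onto the substituted carbon path, 1.82 Å, and B4-C9, 1.82 Å, are about the same. The shift away from the group shows the corresponding pair: B4-C1 at the transition state of the shift away from the group path, 1.78 Å, and B4-C9, 1.80 Å, are about the same. For the progress of the bonds, by bond order is meant the Wiberg bond order in the IAO basis, at B3LYP-D3(BJ)/def2-SVP. Setting the two saddle points side by side in those terms, the two paths are about the same in the B4-C9 distance, the mean share of their change in bond order that the two forming and breaking bonds have made and the synchronicity, all at the transition state. As for the place of the saddle point on the way from reactant to product, the transition state is central in both paths.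

With the structures set out, the energies of the two paths can be put beside each other. In the calculation, the barrier in electronic energy above the reactant at its lowest located minimum at ωB97M-V/def2-TZVP//B3LYP-D3(BJ)/def2-SVP in the gas phase of the shift onto the substituted carbon path lies 5.2 kcal/mol above that of the shift away from the group path. At the fork, the shift away from the group path is favoured over the shift onto the substituted carbon path, of the paths computed. The ends of the two paths come next: the reaction energy in electronic energy between the reactant and the product, each at its lowest located minimum at ωB97M-V/def2-TZVP//B3LYP-D3(BJ)/def2-SVP in the gas phase on the shift onto the substituted carbon path, 4.9 kcal/mol, is higher than that on the shift away from the group path, 0.5 kcal/mol. One further pair of barriers remains: the barrier in electronic energy above the reactant at its lowest located minimum at B3LYP-D3(BJ)/def2-SVP in the gas phase on the shift onto the substituted carbon path, 21.0 kcal/mol, is higher than that on the shift away from the group path, 15.9 kcal/mol.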